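A: Read the groups off the drawing: `CC(=O)[N:9]=[S@:2](c1ccco1)[CH2:3][C:6](C)=[CH2:1]>>CC(=O)[N:9]([CH2:1][C:6](C)=[CH2:3])[S:2]c1ccco1`. S2 bears a furan ring and the methylene carbon C3, and N9 bears an acetyl group. C6 carries a methyl group and a double bond to the terminal methylene carbon C1.

B: Which bonds change?

A: C1-N9 forms and C3-S2 breaks. C1-C6 and S2-N9 drop to single bonds and C6-C3 rises to a double bond. As drawn, from left to right, this step is a [2,3] rearrangement of an allyl sulfilimine to an N-allyl sulfenamide.

B: What would one expect from the structures alone?

A: The forecaster pictured N9 attacking C1 as C3-S2 stretches, in one cyclic reorganisation. The forecaster reasoned that the acetyl group would slow that attack somewhat. It expected the furan ring to ease the loosening of C3-S2. The forecaster judged that this flexible cyclic reorganisation would set the height of the barrier.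

B: And the energy of the step?

A: It reasoned that a weak carbon-sulfur bond would give way to a stronger carbon-nitrogen bond. It expected the charge separation of the sulfur-nitrogen unit to vanish at a neutral amide nitrogen, and that should make the step strongly downhill.

B: So how high is the saddle point?

A: First the convention: the setting, unless another is named: electronic energy, ωB97M-V/def2-TZVP//B3LYP-D3(BJ)/def2-SVP, the gas phase, with a barrier measured from the reactant at its lowest located minimum. The calculation places the saddle point at a 23.1 kcal/mol barrier at ωB97M-V/def2-TZVP//B3LYP-D3(BJ)/def2-SVP in the gas phase, in electronic energy, above the reactant at its lowest located minimum. The blind forecast of 21.0 kcal/mol for the barrier in electronic energy above the reactant at its lowest located minimum at ωB97M-V/def2-TZVP//B3LYP-D3(BJ)/def2-SVP in the gas phase turned out 2.1 kcal/mol too low.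

B: What happens when the kind of energy changes?

A: Next comes a 21.9 kcal/mol barrier at ωB97M-V/def2-TZVP//B3LYP-D3(BJ)/def2-SVP in the gas phase, in electronic energy with zero-point energy, above the reactant at its lowest located minimum. The enthalpy of activation is the enthalpy of the saddle point minus that of the reactant, with zero-point and thermal terms included in both. The step then has a 21.8 kcal/mol barrier at ωB97M-V/def2-TZVP//B3LYP-D3(BJ)/def2-SVP in the gas phase, in enthalpy, above the reactant at its lowest located minimum. Beyond that stands a 22.0 kcal/mol barrier at ωB97M-V/def2-TZVP//B3LYP-D3(BJ)/def2-SVP in the gas phase, in free energy (harmonic, 1 atm), above the reactant at its lowest located minimum. The treatment of the low modes gives a 22.1 kcal/mol barrier at ωB97M-V/def2-TZVP//B3LYP-D3(BJ)/def2-SVP in the gas phase, in free energy (low modes after Grimme, 1 atm), above the reactant at its lowest located minimum.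

B: And the standard state?

A: The step there has a 22.0 kcal/mol barrier at ωB97M-V/def2-TZVP//B3LYP-D3(BJ)/def2-SVP in the gas phase, in free energy (harmonic, 1 M), above the reactant at its lowest located minimum.

B: Now keep the structures and vary the functional.

A: One set of structures, the saddle point and the minima on both sides as optimised at B3LYP-D3(BJ)/def2-SVP, gives a barrier in electronic energy above the reactant at its lowest located minimum in the gas phase of 12.7 kcal/mol at B3LYP-D3(BJ)/def2-SVP, 15.7 kcal/mol at B3LYP-D3(BJ)/def2-TZVP, 21.6 kcal/mol at M06-2X/def2-TZVP, 19.6 kcal/mol at PBE0-D3(BJ)/def2-TZVP and 23.1 kcal/mol at ωB97M-V/def2-TZVP.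

B: What does a continuum solvent do?

A: Acetonitrile comes first: the barrier, counted from the reactant at its lowest located minimum, rises by 1.2 kcal/mol on the way from the gas phase into a conductor-like polarizable continuum model of acetonitrile, at B3LYP-D3(BJ)/def2-SVP, in electronic energy. With the other model, the barrier, counted from the reactant at its lowest located minimum, moves by 0.3 kcal/mol on the way from the gas phase into the SMD (solvation model based on density) continuum model of acetonitrile, at B3LYP-D3(BJ)/def2-SVP, in electronic energy: the two values count as about the same.

B: Where does the step lead?

A: The path ends at a reaction energy of -23.3 kcal/mol at ωB97M-V/def2-TZVP//B3LYP-D3(BJ)/def2-SVP in the gas phase, in electronic energy, between the minima at the two ends of the path. The step has a reaction energy of -25.9 kcal/mol at ωB97M-V/def2-TZVP//B3LYP-D3(BJ)/def2-SVP in the gas phase, in electronic energy, between the reactant and the product, each at its lowest located minimum. The blind forecast of -23.0 kcal/mol for the reaction energy in electronic energy between the reactant and the product, each at its lowest located minimum at ωB97M-V/def2-TZVP//B3LYP-D3(BJ)/def2-SVP in the gas phase turned out 2.9 kcal/mol too high.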